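In the reactant `C[C:5](=[C:7]=O)/[C:8](C)=[CH:4]/N` four carbons carry everything that matters. C5 bears a methyl group and is joined by a double bond to C7, the ketene carbon, which is in turn doubly bonded to oxygen. C8, the neighbour of C5, also bears a methyl group and is doubly bonded to C4, and C4 carries one hydrogen and the amino group. In the product `C[C@@:5]12[C:7](=O)[C@:8]1(C)[C@H:4]2N` the same four carbons are tied into two three-membered rings that share one edge. Two new bonds are needed for that: C8-C7 forms, and C5-C4 forms. The double bonds drawn between C5 and C7 and between C8 and C4 are single bonds in the product, and the reacting atoms make up a ring of four atoms at the transition state.

From the structures alone a forecaster would expect an unequal pair of bond formations. The forecaster reasoned that the amino group on C4 should make C8 the nucleophilic carbon of the open chain. It reasoned that the ketene should offer its electrophilic centre at C7, so that attack of C8 on C7 would be the natural opening event. The forecaster pictured C4 reaching across to C5 only once the other bond was largely made, so that the path would run in two stages through a single saddle point. The forecaster argued that closing small rings onto a ketene carbon should place the saddle late. For the height it expected a value above that of an ordinary addition of such partners, but it thought that the pairing of the two ends should keep the barrier from being prohibitive.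

Following the path needs two conventions. For the energies, what follows is electronic energy at B3LYP-D3(BJ)/def2-SVP in the gas phase wherever nothing else is named, with each barrier counted from the minimum at the reactant end of the path. For the bonds, the charges are IAO charges and the bond orders are of Wiberg's kind, in the IAO basis.

What to look at in the middle of the path is the pair of distances across the four-membered array: at 50% of the stretch of the path in which the bonds change the electronic energy at B3LYP-D3(BJ)/def2-SVP in the gas phase is 43.1 kcal/mol above the minimum at the reactant end of the path, with C5-C4 at 2.19 Å (bond order 0.27), C8-C7 at 1.64 Å (0.68). On the sequence of the two closures: the blind forecast that C8-C7 would change before C5-C4 along the path holds: along the path C8-C7 changes before C5-C4. On the way the changes are spread over the path: the forecast that the path would run in two stages does not hold: along the path the bonds change in one stage.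

Where does the top of the profile lie? According to the calculation, the transition state comes at 53% of the stretch of the path in which the bonds change. On its position: the blind forecast that the transition state would be late does not hold: judged by how far the bond changes have come, the transition state is central.

How high is it? The calculation gives a barrier of 43.2 kcal/mol in electronic energy above the minimum at the reactant end of the path at B3LYP-D3(BJ)/def2-SVP in the gas phase. On the same geometries a second functional gives a barrier of 44.6 kcal/mol in electronic energy above the minimum at the reactant end of the path at ωB97M-V/def2-TZVP//B3LYP-D3(BJ)/def2-SVP in the gas phase. On the height: the blind forecast of 28.0 kcal/mol for the barrier in electronic energy above the minimum at the reactant end of the path at B3LYP-D3(BJ)/def2-SVP in the gas phase came out 15.2 kcal/mol too low.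

Beyond the top, the thing to watch is the second ring and the energy at which the bicyclic skeleton stands once both rings are in place: at 98% of the stretch of the path in which the bonds change the electronic energy at B3LYP-D3(BJ)/def2-SVP in the gas phase is 26.2 kcal/mol above the minimum at the reactant end of the path, with C5-C4 at 1.57 Å (bond order 0.87), C8-C7 at 1.46 Å (1.00).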